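Let us look at what stands on the board: `CO[C:1](=[CH2:7])[O:6][CH2:9]/[CH:3]=[CH:4]/c1cccc(F)c1>>CO[C:1]([CH2:7][C@@H:4](c1cccc(F)c1)[CH:3]=[CH2:9])=[O:6]`. On the left, C1 carries a methoxy group and the oxygen O6, and a double bond ties it to the methylene end C7. From O6 the chain runs through the methylene C9 to C3, and C3 is double-bonded to C4, which carries a phenyl ring with a fluorine meta to the point of attachment. On the right, C1 is the carbonyl carbon of a methyl ester, and C4 carries the same ring, a link to C7 and the vinyl group made of C3 and C9.

So C7-C4 forms and O6-C9 breaks. C1-O6 rises to a double bond, as does C9-C3, while C7-C1 and C3-C4 each drop to a single bond. The step drawn here, read from left to right, is a Claisen-type [3,3]-sigmatropic rearrangement of an allyl vinyl or allyl aryl ether, sulfide or amine.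

We take the saddle point and the minima on both sides as optimised at B3LYP-D3(BJ)/def2-SVP, and every other level here is a single point on those structures. At the saddle point the reacting atoms form a ring of six atoms, in a chair. How high is the barrier at each level? How far apart do these levels put it?

For what comes next, energies are given in electronic energy at B3LYP-D3(BJ)/def2-SVP in the gas phase and a barrier is counted from the reactant at its lowest located minimum, unless something else is named. Changing the basis set alone comes to begin with, and with B3LYP-D3(BJ)/def2-SVP as the reference, B3LYP-D3(BJ)/def2-TZVP//B3LYP-D3(BJ)/def2-SVP gives a barrier, counted from the reactant at its lowest located minimum, that is 1.9 kcal/mol lower, in electronic energy in the gas phase. Now we take a different functional with a different basis set, and with B3LYP-D3(BJ)/def2-SVP as the reference, M06-2X/6-31G(d)//B3LYP-D3(BJ)/def2-SVP gives a barrier, counted from the reactant at its lowest located minimum, that is 6.2 kcal/mol higher, in electronic energy in the gas phase. Keeping that functional, we change the basis set, and with B3LYP-D3(BJ)/def2-SVP as the reference, M06-2X/def2-TZVP//B3LYP-D3(BJ)/def2-SVP gives a barrier, counted from the reactant at its lowest located minimum, that is 6.6 kcal/mol higher, in electronic energy in the gas phase. Next comes another functional, and with B3LYP-D3(BJ)/def2-SVP as the reference, ωB97M-V/def2-TZVP//B3LYP-D3(BJ)/def2-SVP gives a barrier, counted from the reactant at its lowest located minimum, that is 5.1 kcal/mol higher, in electronic energy in the gas phase. At the remaining level, with B3LYP-D3(BJ)/def2-SVP as the reference, ωB97X-D/def2-TZVP//B3LYP-D3(BJ)/def2-SVP gives a barrier, counted from the reactant at its lowest located minimum, that is 5.3 kcal/mol higher, in electronic energy in the gas phase.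

Now we turn to the barriers themselves, in the same order of levels, and one set of structures, the saddle point and the minima on both sides as optimised at B3LYP-D3(BJ)/def2-SVP, gives a barrier in electronic energy above the reactant at its lowest located minimum in the gas phase of 19.5 kcal/mol at B3LYP-D3(BJ)/def2-SVP, 17.6 kcal/mol at B3LYP-D3(BJ)/def2-TZVP, 25.7 kcal/mol at M06-2X/6-31G(d), 26.1 kcal/mol at M06-2X/def2-TZVP, 24.6 kcal/mol at ωB97M-V/def2-TZVP and 24.8 kcal/mol at ωB97X-D/def2-TZVP.

What about the two ends of the path, taken in that same order? For the reaction as drawn, the calculation has a reaction energy of -30.3 kcal/mol between the reactant and the product, each at its lowest located minimum, in electronic energy at B3LYP-D3(BJ)/def2-SVP in the gas phase. Changing the basis set alone brings a reaction energy of -31.0 kcal/mol between the reactant and the product, each at its lowest located minimum, in electronic energy at B3LYP-D3(BJ)/def2-TZVP//B3LYP-D3(BJ)/def2-SVP in the gas phase. The next level has a reaction energy of -30.4 kcal/mol between the reactant and the product, each at its lowest located minimum, in electronic energy at M06-2X/6-31G(d)//B3LYP-D3(BJ)/def2-SVP in the gas phase. Its partner with the other basis set has a reaction energy of -29.5 kcal/mol between the reactant and the product, each at its lowest located minimum, in electronic energy at M06-2X/def2-TZVP//B3LYP-D3(BJ)/def2-SVP in the gas phase. Then we write down a reaction energy of -33.4 kcal/mol between the reactant and the product, each at its lowest located minimum, in electronic energy at ωB97M-V/def2-TZVP//B3LYP-D3(BJ)/def2-SVP in the gas phase. The remaining level has a reaction energy of -33.5 kcal/mol between the reactant and the product, each at its lowest located minimum, in electronic energy at ωB97X-D/def2-TZVP//B3LYP-D3(BJ)/def2-SVP in the gas phase.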